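Student: When the formyl group in this molecule moves from one end of the three-carbon unit to the other, how does the path run, and how high is the top?

Tutor: Start with the drawing. The reactant is `C[C@H:6]([CH:9]=O)/[C:4](N)=[CH:7]\N` and the product is `C/[CH:6]=[C:4](/N)[C@@H:7](N)[CH:9]=O`. C6 carries a methyl group, a hydrogen and the formyl carbon C9. Its neighbour C4 carries an amino group and is doubly bonded to C7, which carries a second amino group. C9 is the aldehyde carbon, with its oxygen and its hydrogen. In the product C9 sits on C7, and the double bond stands between C6 and C4. So the list of changes is short. C9-C7 forms. C6-C9 breaks. C6-C4 rises to a double bond, and C4-C7 drops to a single bond. The reacting atoms C6, C4, C7 and C9 make a ring of four atoms at the transition state.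

What would one expect from the structures alone? A forecaster who saw no number reasoned that nothing else in the molecule changes, so the path should run in one stage. It pictured the formyl carbon bridging the two ends of the three-carbon unit, and it expected the two bonds to C9 to change together, since it thought of them as the two sides of one symmetric motion. The forecaster judged reactant and product to be alike in kind, so the transition state should be central. On the height, the forecaster argued that such a shift of a carbon group would be costly. It also thought that the two amino groups would steady any positive charge on the three-carbon unit, and that this should bring the barrier below that of a plain hydrocarbon case.

Now walk the path. Two conventions come along: unless something else is named, an energy here is an electronic energy at B3LYP-D3(BJ)/def2-SVP in the gas phase, and a barrier is counted from the minimum at the reactant end of the path; and the bond orders are of Wiberg's kind, in the IAO basis.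

Look at the two bonds to C9 on the way up: 24% into the stretch of the path in which the bonds change, the electronic energy at B3LYP-D3(BJ)/def2-SVP in the gas phase stands at 27.3 kcal/mol above the minimum at the reactant end of the path; C9-C7 is 2.18 Å long (bond order 0.22), C6-C9 is 1.60 Å long (0.88).

Next, the top itself. The climb comes out as a barrier of 45.1 kcal/mol in electronic energy above the minimum at the reactant end of the path at B3LYP-D3(BJ)/def2-SVP in the gas phase. Beside it stands a barrier of 45.2 kcal/mol in electronic energy above the minimum at the reactant end of the path at ωB97M-V/def2-TZVP//B3LYP-D3(BJ)/def2-SVP in the gas phase. On the height, then: the blind forecast of 38.0 kcal/mol for the barrier in electronic energy above the minimum at the reactant end of the path at B3LYP-D3(BJ)/def2-SVP in the gas phase was 7.1 kcal/mol too low.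

Where on the path does this top lie? The blind forecast that the transition state would be central holds: judged by how far the bond changes have come, the transition state is central.

Pass over the top and look again at the same two bonds, now on the product side: 75% into the stretch of the path in which the bonds change, the electronic energy at B3LYP-D3(BJ)/def2-SVP in the gas phase stands at 29.3 kcal/mol above the minimum at the reactant end of the path; C9-C7 is 1.60 Å long (bond order 0.87), C6-C9 is 2.21 Å long (0.22).

How many stages does the path have? The blind forecast that the path would run in one stage holds: along the path the bonds change in one stage.

That leaves the sequence of the two bonds to C9, and here the forecast that the two bonds would change together along the path has the numbers leaning against it: the bond orders put the forming of C9-C7 ahead of the breaking of C6-C9, though the lead is not wide enough on every measure for a firm call.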